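Which groups sit on or next to the reacting atoms? The reaction as drawn is `O=[S:2]1(=O)[CH2:4][CH:7]=[CH:1][C@H:8]1Oc1ccccc1>>O=[S:2]=O.c1ccc(O/[CH:8]=[CH:1]\[CH:7]=[CH2:4])cc1`. The reactant `O=[S:2]1(=O)[CH2:4][CH:7]=[CH:1][C@H:8]1Oc1ccccc1` has a five-membered ring of S2, C4, C7, C1 and C8. S2 carries two doubly bonded oxygen atoms and is joined to both C4 and C8. C4 is a methylene carbon with two hydrogens. C8 carries one hydrogen and a phenoxy group, attached through its oxygen, and is drawn as a stereocentre. C7 and C1 carry one hydrogen each and share the carbon-carbon double bond of the ring. C1 stands next to the carbon with the phenoxy group, and C7 stands next to the methylene carbon.

The step drawn here, read from left to right, is a cheletropic loss of sulfur dioxide from a 3-sulfolene to a diene.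

What leaves and what stays? S2 leaves with its two oxygen atoms as `O=S=O`. The four ring carbons stay joined as one chain, in the order C4, C7, C1, C8, in the product `c1ccc(O/[CH:8]=[CH:1]\[CH:7]=[CH2:4])cc1`. The phenoxy group stays on C8, at one end of that chain. The methylene carbon C4 stands at the other end.

Which bonds break? C4-S2 breaks. C8-S2 breaks. These are the two bonds that join S2 to carbon, and both go in the same step. The bonds from S2 to its oxygen atoms stay in place.

What happens along the carbon chain? C4-C7 rises to a double bond. C1-C8 rises to a double bond. C7-C1 drops to a single bond. The double bond of the ring has therefore given way to two double bonds, one at each end of the chain, and no new link joins atoms that were apart in the reactant.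

How do the two carbons that part from S2 differ as drawn? C4 carries two hydrogens, and C8 carries one hydrogen and the phenoxy group. In the product, C4 is bonded to C7 as its one carbon neighbour, and C8 is bonded to C1 and to the phenoxy oxygen. The phenyl ring stays as drawn throughout, attached to C8 through that oxygen.

Counted from the minimum at the reactant end of the path, the energies are electronic, at B3LYP-D3(BJ)/def2-SVP in the gas phase; how far a bond has come is measured by the share made of its change in Wiberg bond order from end to end of the path. This step's barrier is 17.1 kcal/mol and its reaction energy -4.0 kcal/mol. The saddle point has C4-S2 at 2.11 Å (bond order 0.49) and C8-S2 at 2.45 Å (bond order 0.28). There the two breaking bonds have come 47% of their way on the mean; in its class, 408 steps computed alike, the median is 54% and eight of ten lie between 50% and 58%: this step lies under the lower end of that span. Cut in two at their median reaction energy, +1.1 kcal/mol, these steps stand so: the half with the lower reaction energies has its saddle points at a median of 54%, the other half at 55%: within a point of each other: in this class the two halves do not part; this step is of the half with the lower reaction energies. Three classes, computed alike and ordered by their median reaction energies, each with that median and, behind it, the median of how far the bonds have come at its saddle points: a diimide reduction of an alkyne, 67 steps: -89.5 kcal/mol, 15%; a [3,3]-sigmatropic rearrangement of an allylic imidate to an amide (the Overman type), 90 steps: -19.1 kcal/mol, 45%; this step's class, 408 steps: +1.1 kcal/mol, 54%. Eight of ten or more of the steps of this step's class keep within 4 points of its median; allow for as much on a next step of the class. On the same geometries the more reliable ωB97M-V/def2-TZVP gives this step a barrier of 29.9 kcal/mol and a reaction energy of +7.9 kcal/mol. In electronic energy the step is therefore uphill, not downhill. At ωB97M-V/def2-TZVP the median reaction energy for this step's class would be about +14 kcal/mol in place of +1.1 kcal/mol.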